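For the step `Br[C:7]([CH2:2][CH2:6][CH:9]=[CH2:1])=[CH2:5]>>Br[C:7](=[CH2:2])[CH2:5][CH2:1][CH:9]=[CH2:6]`, how far along the path between its two ends does the saddle point lie, and where does that place the step within its class?

The ring of atoms in which the bonds change has six members at the saddle point, running C1, C9, C6, C2, C7, C5 and back to C1, and its shape there is a boat. As drawn, from left to right, this step is a Cope rearrangement.

The reactant is an open chain of six carbons with a double bond at each end. Read along the chain, C1 is a terminal methylene, joined by its double bond to C9, and C9 carries one hydrogen. C9 is joined to the methylene C6, C6 to the methylene C2, and C2 to C7. C7 is joined by its double bond to the terminal methylene C5. The atoms at the two ends of this chain, C1 and C5, are the pair that bond to each other, and the bond at the middle of the chain, C6-C2, is the one that is lost.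

The changes are these. C1-C5 forms and C6-C2 breaks. In the stretch C1, C9, C6, C1-C9 drops to a single bond and C9-C6 rises to a double bond. In the stretch C5, C7, C2, C7-C5 drops to a single bond and C2-C7 rises to a double bond. One single bond is made, one single bond is lost, and each double bond moves by one position, all in the same step.

The product is again an open chain of six carbons, now read C6, C9, C1, C5, C7, C2, with C6 and C2 as its terminal methylene groups and C1 and C5 as the two methylene groups at its middle. Without its labels, the product is the same structure as the reactant.

Of the six reacting atoms, only C7 bears a group other than hydrogen: the bromine. C7 is the middle atom of its stretch and stands next to both C5 and C2. C9, the middle atom of the other stretch, bears a hydrogen, and C1, C2, C5 and C6 bear two hydrogens each. The carbon-bromine bond is present on both sides of the step, and on both sides that carbon is part of a double bond.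

How far a bond has come means the share that it has made of its change in Wiberg bond order between the path's two ends; energies are electronic, at B3LYP-D3(BJ)/def2-SVP, in the gas phase, counted from the minimum at the reactant end of the path. This step's barrier is 38.1 kcal/mol and its reaction energy 0.0 kcal/mol. The saddle point has C1-C5 at 2.16 Å (bond order 0.43) and C6-C2 at 2.16 Å (bond order 0.44). On the mean the two forming and breaking bonds have come 50% of their way at the saddle point; the 509 steps of its class computed alike show a median of 49%, eight of ten between 47% and 53%: this step lies inside that span. Up to a reaction energy of -2.0 kcal/mol, their median, these steps make up the half with the lower reaction energies, with saddle points at a median of 48%; the other half at 50%: in this class the bonds have come less far at the saddle points of the steps with the lower reaction energies; this step is of the half with the higher reaction energies. Its class beside two others computed alike, in the order of their median reaction energies; each gives that median and the median of how far the bonds have come at the saddle points: 67 steps of the kind a diimide reduction of an alkyne: -89.5 kcal/mol, 15%; 165 steps of the kind a hetero-Diels-Alder reaction of a heterodiene with an alkene: -29.0 kcal/mol, 35%; this step's own class, 509 steps: -2.0 kcal/mol, 49%.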